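`C[C@@:3]1(c2ccc(Cl)cc2)[CH2:1][C:4](=O)[O:9]1>>C[C:3](c1ccc(Cl)cc1)=[CH2:1].O=[C:4]=[O:9]`

`CCC[C@@:3]1(C)[CH2:1][C:4](=O)[O:9]1>>CCC[C:3](C)=[CH2:1].O=[C:4]=[O:9]`

Read from left to right, both reactions drawn here are of one class: each is a loss of carbon dioxide from a beta-lactone ([2+2] cycloreversion to an alkene).

The two structures differ at one spot, the group on C3: the 4-chlorophenyl member carries a benzene ring with a chlorine para to the point of attachment, and the propyl member carries a straight chain of three carbons. Each starting material is a four-membered ring of three carbons and one oxygen, with a carbonyl group as part of the ring. In both members the ring runs from C3 to C1 to C4 to O9 and back to C3. C1 is a plain methylene, C4 is the carbonyl carbon, and C3 also bears a methyl group that is common to both members. Two ring bonds break in each reaction: C1-C4 and C3-O9. C1-C3 rises to a double bond, and O9-C4 rises to a double bond. The changed group stands directly on C3, an atom that loses its bond to O9. Each reaction gives carbon dioxide, made up of C4, O9 and the carbonyl oxygen, and an alkene with a methylene end at C1. The other alkene carbon, C3, keeps the methyl group and the changed group.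

One set of geometries, from B3LYP-D3(BJ)/def2-SVP, serves both kinds of energy, and the harmonic frequencies come from there too; which barrier is the lower is said only for gaps over 1.0 kcal/mol; all barriers here come from one level, B3LYP-D3(BJ)/def2-SVP, in the gas phase; a barrier means, for both members, the height above the reactant at its lowest located minimum; for the free energies every molecule counts as an ideal gas at 1 atm and 298.15 K.

In electronic energy, the 4-chlorophenyl member has a barrier of 30.5 kcal/mol and the propyl member one of 33.5 kcal/mol, a gap of 3.0 kcal/mol with the 4-chlorophenyl member as the lower.

In free energy the barrier is 27.8 kcal/mol for the 4-chlorophenyl member and 30.0 kcal/mol for the propyl member; between the two lies a gap of 2.2 kcal/mol, the 4-chlorophenyl member being the lower.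

With the change of the kind of energy the 4-chlorophenyl member's barrier moves by -2.7 kcal/mol and the propyl member's by -3.5 kcal/mol; the gap, the propyl member's barrier less the 4-chlorophenyl member's, goes from +3.0 kcal/mol to +2.2 kcal/mol: a move of 0.8 kcal/mol.

Across 196 counted pairs of 106 reactions in this class, a gap moves by 0.3 kcal/mol in the median where a barrier moves by 3.1 kcal/mol (sizes alone), and by 0.7 kcal/mol or less in eight pairs of ten; where the gap is called in electronic energy, in 151 pairs, the order holds in free energy in 142, turns in none and is too close to call in 9; this pair is one of those counted.

With a further pair of the class in view, carry the gap over from electronic energy to free energy unchanged and allow 0.7 kcal/mol, which covers eight cases of ten; the barriers themselves move at least twice as far: 3.1 kcal/mol in the median against 0.3 kcal/mol; these numbers leave aside how near the harmonic treatment comes to the truth.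

Here the gap moves by 0.8 kcal/mol, which is beyond the allowance of 0.7 kcal/mol; the pair's order holds: the 4-chlorophenyl member has the lower barrier in electronic energy and in free energy.

How often such an estimate holds was counted on some computed cases of the class; for further cases it may hold less often.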